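Two bonds have to be made in `c1csc([C:5]#[N+:2][O-:6])c1.C[C:8](CC#N)=[CH2:3]>>C[C@:8]1(CC#N)[C:5](c2cccs2)=[N:2][O:6][CH2:3]1`: C5-C8 and O6-C3. What has to give way? C8-C3, the double bond of the alkene, drops to a single bond, and C5-N2, drawn triple on the left, stands as a double bond on the right. Nothing leaves either molecule. As drawn, from left to right, this step is a 1,3-dipolar cycloaddition of a nitrile oxide to an alkene. Reading the drawing atom by atom: C5 carries the thiophene ring, C8 carries a methyl group and a cyanomethyl arm, and C3 is a methylene end. N2 and O6 bear formal charges on the left and none on the right, and the cyano group stays as drawn. C5, N2, O6, C3 and C8 make up a ring of five atoms in the product.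

The drawing settles the connections and leaves the energy open. How high is the saddle point between these two ends? And when someone quotes that height, what has to be asked of the figure: which energy, counted from where, by which method? The level is ωB97M-V/def2-TZVP//B3LYP-D3(BJ)/def2-SVP in the gas phase, the energies are given in electronic energy and a barrier is counted from the separated molecules, unless something else is named. The climb comes out as a 16.3 kcal/mol barrier above the separated molecules, in electronic energy at ωB97M-V/def2-TZVP//B3LYP-D3(BJ)/def2-SVP in the gas phase.

A sceptic wants to know next whether that figure belongs to the saddle point or to the method that priced it. Does the same geometry, priced by other methods, return the same height? Keeping the structures of the saddle point and of the minima on both sides as B3LYP-D3(BJ)/def2-SVP gave them, the barrier in electronic energy above the separated molecules in the gas phase is 11.5 kcal/mol at B3LYP-D3(BJ)/def2-SVP, 9.3 kcal/mol at B3LYP-D3(BJ)/6-31G(d), 14.8 kcal/mol at PBE0-D3(BJ)/def2-TZVP, 16.6 kcal/mol at ωB97X-D/6-311+G(d,p) and 16.3 kcal/mol at ωB97M-V/def2-TZVP.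

Each of these can also be read as a shift away from the method that supplied the structures. Taking them in turn, with B3LYP-D3(BJ)/def2-SVP as the reference, B3LYP-D3(BJ)/6-31G(d)//B3LYP-D3(BJ)/def2-SVP gives a barrier, counted from the separated molecules, that is 2.2 kcal/mol lower, in electronic energy in the gas phase. Next, with B3LYP-D3(BJ)/def2-SVP as the reference, PBE0-D3(BJ)/def2-TZVP//B3LYP-D3(BJ)/def2-SVP gives a barrier, counted from the separated molecules, that is 3.3 kcal/mol higher, in electronic energy in the gas phase. Last, with B3LYP-D3(BJ)/def2-SVP as the reference, ωB97X-D/6-311+G(d,p)//B3LYP-D3(BJ)/def2-SVP gives a barrier, counted from the separated molecules, that is 5.1 kcal/mol higher, in electronic energy in the gas phase.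

Where does the step lead, once the ring is closed? The step has a reaction energy that comes to -40.1 kcal/mol between the minima at the two ends of the path, in electronic energy at ωB97M-V/def2-TZVP//B3LYP-D3(BJ)/def2-SVP in the gas phase. The path shows a reaction energy that comes to -30.7 kcal/mol between the minima at the two ends of the path, in electronic energy at B3LYP-D3(BJ)/def2-SVP in the gas phase.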